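A careful reading starts from what is drawn: `[O-:8][C@](c1oc2CSCC(c2c1C)=O)(OCC(F)(F)F)[NH+:2]1CCCC1.c1ccc[c:5](=[O:4])[nH:6]1>>c12C(=O)CSCc2oc([C@@]([OH:8])(OCC(F)(F)F)[N:2]2CCCC2)c1C.[OH:4][c:5]1[n:6]cccc1`.

On seeing these structures, the forecaster thought of the pyridone as a shuttle with two working ends. What, then, should decide the height of the barrier? The forecaster argued that the separated charges of the adduct would be poorly stabilised. It reasoned that the adduct would be a high-energy, shallow species. The forecaster expected short, strong contacts between the partners, above all from H6 to O8. It concluded that the barrier would come mainly from two protons sliding along preorganised contacts.

Where should each proton stand at the saddle point? The forecaster reasoned that O8 would be the strongest base present, so H6 should be advanced toward O8. The O8-H6 distance was expected to be somewhat longer than a normal hydroxyl bond. The forecaster thought that O4 would become a good acceptor only as the pyridone lost H6. It inferred that N2-H2 would be stretched moderately and remain unbroken.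

What can be read off the drawing with certainty? O8 carries the negative charge and N2 the positive one, and both sit on the same carbon. Two bonds must form, O8-H6 and H2-O4; two must break, N2-H2 and N6-H6. In the products O8 bears the former H6 and O4 bears the former H2. The change drawn is a proton relay by way of 2-pyridone that turns a zwitterionic tetrahedral adduct into the neutral one.

A sceptic next asks where the numbers come from. Coordinates and energies are those of OrbMol v2, which is a neural network potential. Counting starts at the reactant-side minimum, in gas-phase electronic energy, if nothing else is said; in that minimum the molecules form a single complex.

How high is the climb? The computation finds a 4.8 kcal/mol barrier. The blind guess of 2.5 kcal/mol for the barrier lies 2.3 kcal/mol under the calculated value. And what does the step release or cost overall? It comes with a -2.0 kcal/mol reaction energy, between the minima at either end, with the products together as one complex. The path started from one initial conformer.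

One definition is needed for the bonds: bond orders are Wiberg's, from GFN2-xTB.

What has to be known now is the geometry of the saddle point, one bond at a time. Take the new bond on O8. The optimised structure shows O8-H6 of length 1.15 Å in the transition state, against O8-H6 at 0.99 Å at the path's end. The blind forecast of 1.20 Å for O8-H6 in the transition structure is 0.05 Å longer than the calculated value.

What about the bond that gives H6 up? The reactant has N6-H6 of length 1.05 Å at the start of the path, and the saddle point has N6-H6 of length 1.35 Å at the transition state.

The other new bond needs the same check. The saddle point places H2-O4 at 1.40 Å in the transition structure, against H2-O4 at 1.01 Å at the end of the path.

Lengths alone leave open what each bond is worth, so the bond orders come next. Around H6 the transition state carries an O8-H6 bond order of 0.50 in the transition state beside an N6-H6 bond order of 0.36. Around H2 it carries an H2-O4 bond order of 0.25 beside an N2-H2 bond order of 0.64. The carbon-oxygen bond of the pyridone is drawn double in the reactant and single in the product, so it deserves a look as well. The saddle point gives it an O4-C5 bond order of 1.36 at the saddle point.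

One bond remains, the one that holds H2 on N2. The reactant shows N2-H2 at 1.05 Å at the path's reactant end, and the saddle point shows an N2-H2 length of 1.13 Å at the saddle point. The forecast of 1.15 Å for N2-H2 is 0.02 Å longer than the calculated value. The potential stands in for ωB97M-V in def2-TZVPD. One shift fitted to DFT on like steps lowered the energy of the saddle point by three tenths of a kcal/mol.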